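Read as drawn, `CC(C)(C)O[C:2]1=[CH:7][CH2:3][S:1](=O)(=O)[C@@H:6]1C` arranges its groups around the sulfur atom S1, which holds two oxygen atoms. On one side S1 is bonded to C6, which carries a methyl group and one hydrogen and is joined to C2, the ring carbon with the tert-butoxy group. On the other side S1 is bonded to C3, a methylene carbon, which is joined to C7. C7 carries one hydrogen and shares the ring double bond with C2. The ring counts five atoms. The two carbons on sulfur thus differ: a methyl group stands on C6, and C3 has hydrogens alone. Neither C2 nor C7 is bonded to S1.

Sulfur dioxide, `O=[S:1]=O`, leaves this ring. C6-S1 breaks and C3-S1 breaks, and both of these bonds end at the one sulfur atom. C6-C2 rises to a double bond, C7-C3 rises to a double bond, and C2-C7 drops to a single bond. The four carbons remain as the chain C6, C2, C7, C3, with the methyl group still on C6 and the tert-butoxy group still on C2.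

The fork lies in no bond at all. Both paths share this list of changes and start from the same structure, and they go by the name of the diene they give. The Z-alkene path ends in `C=C/C(=C/C)OC(C)(C)C`, and the E-alkene path ends in `C=C/C(=C\C)OC(C)(C)C`. With its atom labels, the Z-alkene path is written `CC(C)(C)O[C:2]1=[CH:7][CH2:3][S:1](=O)(=O)[C@@H:6]1C>>CC(C)(C)O/[C:2](=[CH:6]\C)[CH:7]=[CH2:3].O=[S:1]=O`. The two dienes differ in the arrangement about the double bond between C2 and C6.

For the discussion of the changing bonds, by bond order is meant the Wiberg bond order in the IAO basis, by charge the IAO charge, at B3LYP-D3(BJ)/def2-SVP. Three things are open. How far has each carbon-sulfur bond come at each transition state? How high is each barrier? And what sets the two transition states apart?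

Of the two breaking bonds, C3-S1 is further along than C6-S1 at the Z-alkene transition state. The same question goes to the second path, and at the E-alkene transition state, C6-S1 is less advanced than C3-S1. As for the place of the saddle point along the way from reactant to products, the transition state is central in both paths.

The energies come next, and what follows is electronic energy at ωB97M-V/def2-TZVP on geometries from B3LYP-D3(BJ)/def2-SVP in the gas phase wherever nothing else is named, with each barrier counted from the reactant at its lowest located minimum. From the Z-alkene path to the E-alkene path the barrier in electronic energy above the reactant at its lowest located minimum at ωB97M-V/def2-TZVP//B3LYP-D3(BJ)/def2-SVP in the gas phase goes up by 5.3 kcal/mol, from 32.4 kcal/mol to 37.7 kcal/mol. With these two barriers in hand, the Z-alkene path is favoured over the E-alkene path, of the paths computed. The product side of each path has its own figure as well. The Z-alkene path shows a reaction energy of 19.8 kcal/mol in electronic energy between the separate, relaxed molecules of the two sides at ωB97M-V/def2-TZVP//B3LYP-D3(BJ)/def2-SVP in the gas phase on the Z-alkene path. The E-alkene path shows a reaction energy of 20.8 kcal/mol in electronic energy between the separate, relaxed molecules of the two sides at ωB97M-V/def2-TZVP//B3LYP-D3(BJ)/def2-SVP in the gas phase on the E-alkene path.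

What, then, separates the two transition states? Several measures of the breaking bonds come up in the calculation side by side: the two paths are about the same in the mean share of their change in bond order that the two breaking bonds have made, the charge on C6, the charge on C3 and the synchronicity, all at the transition state. Turning to the atom that departs with both oxygens, the charge on S1 at the Z-alkene transition state, 1.52 e, is more positive than that at the E-alkene transition state, 1.49 e.

The geometries carry a pair of barriers of their own: the barrier in electronic energy above the reactant at its lowest located minimum at B3LYP-D3(BJ)/def2-SVP in the gas phase on the Z-alkene path, 17.6 kcal/mol, is lower than that on the E-alkene path, 21.8 kcal/mol.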